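What barrier and what reaction energy does the step `COc1cccc([N:2]=[N+:3]=[N-:7])c1.N#C/[CH:9]=[CH:6]/C#N>>COc1cccc([N:2]2[N:3]=[N:7][C@@H:6](C#N)[C@@H:9]2C#N)c1` have at each of three levels of theory?

Two bonds have to be made, N2-C9 and N7-C6, and no atom leaves either molecule. N2 is the azide nitrogen that carries the aryl ring, and this ring has a methoxy group at its meta position. N7 is the terminal nitrogen, and N3 stands between the two. C9 and C6 are the alkene carbons, and each bears a cyano group. C9-C6 drops to a single bond, and so does N2-N3. The product holds a ring of five atoms: N2, N3, N7, C6 and C9.

The step drawn here, read from left to right, is a 1,3-dipolar cycloaddition of an azide to an alkene.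

At the saddle point the reacting atoms form a ring of five atoms. The saddle point and the minima on both sides were optimised at B3LYP-D3(BJ)/def2-SVP, and each other level is a single point on those geometries. Three questions remain open. How high is the barrier at the geometry's own level? What do the two other levels give for the barrier and for the reaction energy? How far does each of them lie from the geometry's own level?

The level is B3LYP-D3(BJ)/def2-SVP in the gas phase, the energies are given in electronic energy and a barrier is counted from the separated molecules, unless something else is named. For this step the calculation finds a 12.8 kcal/mol barrier in electronic energy above the separated molecules at B3LYP-D3(BJ)/def2-SVP in the gas phase. The two ends of the step are separated by a reaction energy of -16.6 kcal/mol in electronic energy between the separate, relaxed molecules of the two sides at B3LYP-D3(BJ)/def2-SVP in the gas phase.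

Now the first single point. Here the saddle point carries a 19.1 kcal/mol barrier in electronic energy above the separated molecules at B3LYP/6-31G(d)//B3LYP-D3(BJ)/def2-SVP in the gas phase. In electronic energy in the gas phase, the change from B3LYP-D3(BJ)/def2-SVP to B3LYP/6-31G(d)//B3LYP-D3(BJ)/def2-SVP raises the barrier, counted from the separated molecules, by 6.3 kcal/mol. The two ends of the step are separated by a reaction energy of -10.3 kcal/mol in electronic energy between the separate, relaxed molecules of the two sides at B3LYP/6-31G(d)//B3LYP-D3(BJ)/def2-SVP in the gas phase.

Now the second single point. The saddle point carries a 19.8 kcal/mol barrier in electronic energy above the separated molecules at ωB97X-D/def2-TZVP//B3LYP-D3(BJ)/def2-SVP in the gas phase. In electronic energy in the gas phase, the change from B3LYP-D3(BJ)/def2-SVP to ωB97X-D/def2-TZVP//B3LYP-D3(BJ)/def2-SVP raises the barrier, counted from the separated molecules, by 7.0 kcal/mol. For the two ends of the step, the calculation arrives at a reaction energy of -18.0 kcal/mol in electronic energy between the separate, relaxed molecules of the two sides at ωB97X-D/def2-TZVP//B3LYP-D3(BJ)/def2-SVP in the gas phase.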